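The forecaster thought at once of the nitrogen bridge in the structures of this case. The step as drawn is `COC(=O)[C@]1(SC)C[C@H:4]2[CH:1]=[CH:9][C@@H:6]1[N:7]=[N:2]2>>COC(=O)[C@]1(SC)C[CH:4]=[CH:1][CH:9]=[CH:6]1.[N:2]#[N:7]`. As drawn, from left to right, this step is a retro-Diels-Alder loss of dinitrogen from the bicyclic adduct of an azine and an alkene.

In the reactant, N2 and N7 are joined by a double bond, and they span C4 and C6 of a six-membered carbocycle. That ring also holds the double bond C9-C1, a methylene carbon bonded to C4, and a quaternary carbon bonded to C6. The quaternary carbon carries the ester group and the methylthio group. Two bonds are drawn as breaking, C4-N2 and N7-C6, so the bridge leaves as dinitrogen and N2-N7 rises to a triple bond. In the ring that stays behind, C4-C1 and C6-C9 rise to double bonds, while C9-C1 drops to a single bond.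

The forecaster reasoned that dinitrogen would be an exceptionally stable fragment to lose and that the remaining ring would gain a conjugated diene. It concluded that the driving force should be enormous. The forecaster judged that the two groups on the saturated carbon would have a small effect on the barrier, being one position removed from the reacting atoms. The forecaster expected a barrier that would let a thermal reaction proceed readily at mild temperatures. The forecaster argued that the symmetry of the bicyclic core would stretch both carbon-nitrogen bonds to similar lengths. It expected the remote groups to make those lengths differ slightly. The forecaster inferred that so strongly exergonic a step should have an early transition state. In that picture the two bonds would stop well short of full separation, and the diene and dinitrogen would be only partly developed.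

The energies come next, and the level is ωB97M-V/def2-TZVP//B3LYP-D3(BJ)/def2-SVP in the gas phase, the energies are given in free energy (harmonic, 1 atm) and a barrier is counted from the reactant at its lowest located minimum, unless something else is named. For the overall balance of the step, the calculation finds a reaction energy that comes to -54.9 kcal/mol between the separate, relaxed molecules of the two sides, in free energy (harmonic, 1 atm) at ωB97M-V/def2-TZVP//B3LYP-D3(BJ)/def2-SVP in the gas phase. The climb to the saddle point comes out as an 8.7 kcal/mol barrier above the reactant at its lowest located minimum, in free energy (harmonic, 1 atm) at ωB97M-V/def2-TZVP//B3LYP-D3(BJ)/def2-SVP in the gas phase. The blind forecast of 20.0 kcal/mol for the barrier in free energy (harmonic, 1 atm) above the reactant at its lowest located minimum at ωB97M-V/def2-TZVP//B3LYP-D3(BJ)/def2-SVP in the gas phase lies 11.3 kcal/mol over the calculated value.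

Attention now moves to the geometry of the two breaking bonds. The path opens with C4-N2 measuring 1.52 Å at the reactant end of the path, and the saddle point has C4-N2 measuring 1.77 Å at the transition state. The forecast of 2.10 Å for C4-N2 is 0.33 Å longer than the calculated value. The other breaking bond starts from N7-C6 measuring 1.52 Å at the reactant end of the path and reaches N7-C6 measuring 1.83 Å at the transition state. The forecast of 2.12 Å for N7-C6 is 0.29 Å longer than the calculated value. Set side by side, C4-N2 at the transition state, 1.77 Å, is shorter than N7-C6, 1.83 Å.

A second measure of the saddle point comes in here: bond orders are Wiberg bond orders in the IAO basis and charges are IAO charges, at B3LYP-D3(BJ)/def2-SVP. For the pair of breaking bonds, the bond order of C4-N2 at the transition state, 0.63, and that of N7-C6, 0.59, are about the same. In the ring, the optimised saddle point has a bond order of 1.22 for C4-C1 at the transition state and a bond order of 1.23 for C6-C9. The ring bond between these two stands at a bond order of 1.61 for C9-C1, and the nitrogen bridge carries a bond order of 2.29 for N2-N7.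

What remains is the shape of the path and the position of the saddle point on it. Along the computed route, the path runs in one stage. A single index for the breaking pair is a synchronicity of 0.94 at the transition state, and at the transition state, N7-C6 and C4-N2 are about equally far along. C4-N2 has made 32% of its change in bond order at the transition state, and N7-C6 has made 35% of its change in bond order. On average the two breaking bonds stand at 34% of their change in bond order. The blind forecast that the transition state would be early holds: the saddle point is early.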